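Which bonds change when this ring gives up carbon monoxide, and how high is the barrier?

Start with the drawing and with what sits at the atoms that react: `C[N:8]1[C:1](=[O:2])[C:9](=O)[C:4](Cl)=[C:5]1c1cccc(C#N)c1>>C/[N:8]=[C:5](\c1cccc(C#N)c1)[C:4](Cl)=[C:9]=O.[C-:1]#[O+:2]`. As drawn, from left to right, this step is a loss of carbon monoxide from a pyrrole-2,3-dione to an imidoylketene.

The reactant is a five-membered ring of one nitrogen and four carbons. N8 carries a methyl group and is bonded to C1 and C5. C1 is a carbonyl carbon bearing O2, and its other ring neighbour, C9, is a second carbonyl carbon. C9 is joined to C4, which bears a chlorine atom and is double-bonded to C5. C5 carries a phenyl ring with a cyano group in the meta position.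

Now the changes. C1 and O2 leave the ring as a unit: N8-C1 breaks and C1-C9 breaks. The carbon monoxide that results is drawn with a triple bond between C1 and O2, with a formal minus charge on C1 and a formal plus charge on O2. In the other product the ring is gone and an open chain stands in its place. N8-C5 rises to a double bond, which makes an imine with the methyl group on N8. C4-C5 drops to a single bond. C9-C4 rises to a double bond, which gives the ketene unit, with C9 bearing its oxygen and C4 its chlorine.

B3LYP-D3(BJ)/def2-SVP, gas phase, for energies, geometries and harmonic frequencies alike; in this class one molecule passes through the saddle point, and both barriers count from the reactant at its lowest located minimum. No vibration is ever at rest; what all of them keep at absolute zero is the zero-point energy, and its change enters the barrier. This step has an electronic barrier of 49.8 kcal/mol; with zero-point energy it stands at 46.1 kcal/mol: a correction of -3.7 kcal/mol. -3.5 kcal/mol is the median correction over 220 of the class's steps, and -3.7 kcal/mol to -3.2 kcal/mol holds four in five of them; the step told here lies at the lower end of that range. With 3.5 kcal/mol taken off, the electronic barrier met the barrier with zero-point energy within 0.3 kcal/mol in at least four of five counted steps; the same serves for a further step of the class. On this step the rule predicts 46.3 kcal/mol, the calculation finds 46.1 kcal/mol, 0.2 kcal/mol away, inside the margin.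

How often such an estimate holds was counted on some computed cases of the class; for further cases it may hold less often.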